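`C[C@@:4]1(C#N)[CH2:3][CH:2]=[N:7]1`

How far has the C3-C4 bond stretched at the saddle point of this ring opening? The step as drawn is `C[C@@:4]1(C#N)[CH2:3][CH:2]=[N:7]1>>C/[C:4](C#N)=[N:7]/[CH:2]=[CH2:3]`. The step drawn here, read from left to right, is a four-electron ring opening of a 1-azetine.

The drawn reactant is a four-membered ring of three carbons and one nitrogen. C4 carries a methyl group and a cyano group and is bonded to C3 and N7. C3 is a methylene group, and C2 bears one hydrogen and is double-bonded to N7. In the product the chain runs from C4 through N7 and C2 to a terminal methylene at C3, and the methyl and cyano groups stay on C4. The drawings show one bond that breaks, C3-C4, and none that forms. C3-C2 rises to a double bond, N7-C4 rises to a double bond, and C2-N7 drops to a single bond.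

Three questions arise from these drawings. How stretched is the ring bond at the saddle point? Do the shifts among the other bonds belong to the same event as its cleavage, or to a separate one? Does charge build up on the two carbons of the breaking bond?

The optimised reactant has a C3-C4 distance of 1.57 Å at the reactant end of the path. The path then passes through a saddle point with a single imaginary frequency of 609i cm-1, whose structure has a C3-C4 distance of 2.15 Å at the transition state. To follow the progress of each bond, a definition is needed: by bond order is meant the Wiberg bond order in the IAO basis, by charge the IAO charge, at B3LYP-D3(BJ)/def2-SVP. For the breaking bond, C3-C4 stands at 48% of its change in bond order at the transition state, and the structure has a bond order of 0.52 for C3-C4. The neighbouring bonds of the ring show a bond order of 1.31 for C3-C2, a bond order of 1.26 for N7-C4 and a bond order of 1.63 for C2-N7. Along the path the bonds change in one stage, and the saddle point is central.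

As for charge, the two ends of the breaking bond appear in the calculation as C3 with a charge of -0.28 e at the reactant end of the path and C4 with a charge of 0.12 e. The same atoms are then found as C3 with a charge of -0.32 e at the transition state and C4 with a charge of 0.16 e.

How high is the saddle point, and where does the step end? What follows is electronic energy at ωB97M-V/def2-TZVP on geometries from B3LYP-D3(BJ)/def2-SVP in the gas phase wherever nothing else is named, with each barrier counted from the minimum at the reactant end of the path. In the calculation, keeping the structures of the saddle point and of the minima on both sides as B3LYP-D3(BJ)/def2-SVP gave them, the barrier in electronic energy above the minimum at the reactant end of the path in the gas phase is 31.6 kcal/mol at B3LYP-D3(BJ)/def2-SVP, 36.2 kcal/mol at M06-2X/6-311+G(d,p), 35.9 kcal/mol at M06-2X/def2-TZVP, 34.7 kcal/mol at PBE0-D3(BJ)/def2-SVP and 36.4 kcal/mol at ωB97M-V/def2-TZVP.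

What does a continuum medium do to this height? Going from the gas phase to the SMD (solvation model based on density) continuum model of acetonitrile at B3LYP-D3(BJ)/def2-SVP, in electronic energy, raises the barrier, counted from the reactant at its lowest located minimum, by 1.1 kcal/mol. For the nonpolar counterpart, going from the gas phase to the SMD (solvation model based on density) continuum model of toluene at B3LYP-D3(BJ)/def2-SVP, in electronic energy, moves the barrier, counted from the reactant at its lowest located minimum, by 0.8 kcal/mol, which counts as about the same.

The open-chain product lies at the end of the path, with a reaction energy of -3.2 kcal/mol in electronic energy between the minima at the two ends of the path at ωB97M-V/def2-TZVP//B3LYP-D3(BJ)/def2-SVP in the gas phase.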